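Two bonds to make: in `CC[N+:7](=[CH2:9])[O-:3].CC(=O)N=[C:4]=[S:5]>>CC[N:7]1[CH2:9][S:5]/[C:4](=N/C(C)=O)[O:3]1` I have to form C9-S5 and O3-C4. C9-N7 drops to a single bond. S5-C4 drops to a single bond. I read the rest off the drawing. C9 is the methylene end of the left partner, and O3 sits on N7 with the negative formal charge, while N7 carries the positive one. C4 is the central carbon of the right partner and holds S5. The new ring has five atoms: N7, C9, S5, C4 and O3. The ethyl group on N7 and the acetyl group stay outside that ring.

As drawn, from left to right, this step is a 1,3-dipolar cycloaddition of a nitrone to an isothiocyanate. This way round at the carbon-sulfur double bond is one of several ways in which these two partners could add: at either double bond of the isothiocyanate group, and either way round at each; calculation alone does not settle which way such partners take in an experiment.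

Now my questions. How high is the barrier of this step? Which kind of energy do I mean when I say barrier? From which zero do I count it?

I settle the convention now: barriers are counted from the separated molecules; unless something else is named they are given in electronic energy, in the gas phase, at ωB97M-V/def2-TZVP//B3LYP-D3(BJ)/def2-SVP. The calculation gives a 4.5 kcal/mol barrier at ωB97M-V/def2-TZVP//B3LYP-D3(BJ)/def2-SVP in the gas phase, in electronic energy, above the separated molecules. That is my reference number. One saddle point, several numbers. I walk through the kinds of energy one at a time.

With zero-point energy I write down a 5.8 kcal/mol barrier at ωB97M-V/def2-TZVP//B3LYP-D3(BJ)/def2-SVP in the gas phase, in electronic energy with zero-point energy, above the separated molecules. Next comes enthalpy, and I note a 5.2 kcal/mol barrier at ωB97M-V/def2-TZVP//B3LYP-D3(BJ)/def2-SVP in the gas phase, in enthalpy, above the separated molecules. Now free energy, where I have a 19.2 kcal/mol barrier at ωB97M-V/def2-TZVP//B3LYP-D3(BJ)/def2-SVP in the gas phase, in free energy (harmonic, 1 atm), above the separated molecules. I change the treatment of the low modes and arrive at a 19.5 kcal/mol barrier at ωB97M-V/def2-TZVP//B3LYP-D3(BJ)/def2-SVP in the gas phase, in free energy (low modes after Grimme, 1 atm), above the separated molecules.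

One choice remains. The standard state of a free energy for dissolved species is the fixed concentration at which each species is taken to stand. I change it and the harmonic count stands at a 17.3 kcal/mol barrier at ωB97M-V/def2-TZVP//B3LYP-D3(BJ)/def2-SVP in the gas phase, in free energy (harmonic, 1 M), above the separated molecules. With the low modes treated again, I have a 17.6 kcal/mol barrier at ωB97M-V/def2-TZVP//B3LYP-D3(BJ)/def2-SVP in the gas phase, in free energy (low modes after Grimme, 1 M), above the separated molecules.

All of these start from one zero, the separated molecules. The path has a minimum of its own at the reactant end, the complex of the two partners. I move my zero there. The bare electronic count now gives a 13.5 kcal/mol barrier at ωB97M-V/def2-TZVP//B3LYP-D3(BJ)/def2-SVP in the gas phase, in electronic energy, above the complex of the two partners. In free energy I take a 16.4 kcal/mol barrier at ωB97M-V/def2-TZVP//B3LYP-D3(BJ)/def2-SVP in the gas phase, in free energy (harmonic, 1 M), above the complex of the two partners.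

How far apart do the two zeros lie? Counted from the complex of the two partners the barrier in electronic energy at B3LYP-D3(BJ)/def2-SVP in the gas phase is 11.0 kcal/mol higher than counted from the separated molecules. One caution: in a basis of this size each partner borrows the other's basis functions once the two are close, which lowers the complex and the transition state by a few kcal/mol against the separated molecules (basis-set superposition).

My last question is where the step leads. The step has a -13.3 kcal/mol reaction energy at ωB97M-V/def2-TZVP//B3LYP-D3(BJ)/def2-SVP in the gas phase, in electronic energy, between the minima at the two ends of the path. The smaller basis shows a -6.0 kcal/mol reaction energy at B3LYP-D3(BJ)/def2-SVP in the gas phase, in electronic energy, between the minima at the two ends of the path.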